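`Clc1ccc([C:10]([CH:2]=[C:4]=[O:1])=[O:5])cc1.C[C:9](C(F)(F)F)=[O:8]>>C[C@@:9]1(C(F)(F)F)[O:5][C:10](c2ccc(Cl)cc2)=[CH:2][C:4](=[O:1])[O:8]1`

`CCC(=O)[C:10](=[O:5])[CH:2]=[C:4]=[O:1].C[C:9](C(F)(F)F)=[O:8]>>CCC(=O)[C:10]1=[CH:2][C:4](=[O:1])[O:8][C@:9](C)(C(F)(F)F)[O:5]1`

Taken from left to right as drawn, each of the two reactions is a [4+2] cycloaddition of an alpha-oxoketene with a carbonyl compound to a 1,3-dioxin-4-one.

Both reactions share one partner on the left-hand side: a ketone whose carbonyl carbon C9 carries a methyl and a trifluoromethyl group and whose carbonyl oxygen is O8. Both also share the same chain in the other partner: O1 is double-bonded to C4, C4 is double-bonded to C2, C2 is bonded to C10, and C10 is double-bonded to O5. In the 4-chlorophenyl member and the propanoyl member alike, the right-hand side is a single molecule with a six-membered ring of O5, C9, O8, C4, C2 and C10. Two bonds are new on that side: O5-C9 forms and C4-O8 forms, and these close the ring. C10-C2 rises to a double bond. O5-C10 drops to a single bond, C2-C4 drops to a single bond, and C9-O8 drops to a single bond. The one group that is changed stands on C10. In the 4-chlorophenyl member it is a 4-chlorophenyl ring, and its chlorine stands on the ring carbon opposite the one bonded to C10. In the propanoyl member it is a propanoyl group, bonded to C10 through its own carbonyl carbon. On both sides of each reaction the group sits directly on C10, an atom whose bonds change, and on the right-hand side it stands outside the new ring.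

What is compared throughout is the electronic reaction energy in the gas phase; a difference of 1.0 kcal/mol or less is too close to call; above that, the lower reaction energy is the more negative or less positive one; either member's reaction energy is a difference between the separate, relaxed molecules of the two sides: right-hand side less left-hand side; structures are not part of the comparison: reactants and products are those optimised at B3LYP-D3(BJ)/def2-SVP for both levels.

The reaction energies at B3LYP/def2-SVP are -26.3 kcal/mol (the 4-chlorophenyl member) and -21.3 kcal/mol (the propanoyl member); the two differ by 5.0 kcal/mol, with the 4-chlorophenyl member the lower.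

For the reaction energy at B3LYP-D3(BJ)/def2-SVP the calculation returns -33.3 kcal/mol for the 4-chlorophenyl member and -27.8 kcal/mol for the propanoyl member: the 4-chlorophenyl member is lower in reaction energy by 5.5 kcal/mol.

On paper, the propanoyl member's reaction forwards and the 4-chlorophenyl member's backwards add up to an exchange, whose energy is the propanoyl member's reaction energy less the 4-chlorophenyl member's.

Between B3LYP/def2-SVP and B3LYP-D3(BJ)/def2-SVP the shifts in reaction energy are -7.0 kcal/mol for the 4-chlorophenyl member, -6.5 kcal/mol for the propanoyl member; the difference reads +5.0 kcal/mol at B3LYP/def2-SVP and +5.5 kcal/mol at B3LYP-D3(BJ)/def2-SVP and so changes by 0.5 kcal/mol.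

For this class the count runs over 828 pairs, which draw on 470 reactions: this change of level shifts a reaction energy by 5.6 kcal/mol and the difference within a pair by 0.5 kcal/mol, median sizes; in eight pairs out of ten the difference changes by at most 1.1 kcal/mol; 572 pairs can be ranked at B3LYP/def2-SVP, and at B3LYP-D3(BJ)/def2-SVP the ranking is unchanged in 503, reversed in 1 and lost, as too close, in 68; this pair is one of the pairs counted for the class.

Given a further pair from this class, no correction is applied: the difference at B3LYP/def2-SVP is taken over at B3LYP-D3(BJ)/def2-SVP, and eight times out of ten that misses by 1.1 kcal/mol or less; of the 572 ranked pairs the ranking survives in 503; one reaction energy alone shifts by 5.6 kcal/mol in the median, at least double the 0.5 kcal/mol of a difference; the counts compare one setting with the other and give no verdict on either level.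

For this pair the rule is off by 0.5 kcal/mol, a miss within the 1.1 kcal/mol that covers eight pairs in ten; and the 4-chlorophenyl member keeps the lower reaction energy from B3LYP/def2-SVP to B3LYP-D3(BJ)/def2-SVP.

How often such an estimate holds was counted on some computed cases of the class; for further cases it may hold less often.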